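The forecaster could see the drawn structures, the list of bonds that change, the level and the medium; it saw no energy, no length and no bond order from the calculation. The reactant `[H]/[N:7]=[N:4]\C[C:9](O)=[O:6]` carries a nitrogen-nitrogen double bond, N4-N7, joined through one methylene carbon to a carboxyl group whose carbon is C9 and whose carbonyl oxygen is O6. In the product `O[C:9]12C[N:4]1[NH:7][O:6]2` the atom C9 belongs to two rings. One is a three-membered ring made of C9, the methylene carbon and N4. The other is a four-membered ring made of C9, N4, N7 and O6. Two bonds form in this step: C9-N4 closes and N7-O6 closes. In the same step C9-O6 drops to a single bond and N4-N7 drops to a single bond. The hydroxyl group stays on C9, and N7 keeps its hydrogen.

From these structures alone the forecaster reasoned that the step is a four-centre addition of one double bond across another. It reasoned that such a closure is electronically disfavoured, so the climb should be very high. The forecaster judged the fused bicyclic product to be costly in energy, and it thought that the carbonyl group would give up its conjugation with the hydroxyl group. The forecaster concluded that the product should lie well above the reactant. It inferred that the transition state should therefore come late and should look like the product, with both new bonds expected to be fairly short already. The forecaster assumed some nucleophilic push of the nitrogen lone pairs toward the carbonyl carbon, so the carbon-nitrogen contact was expected to be the shorter of the two. The forecaster pictured the two electronegative atoms of the other new bond as repelling each other, so that contact was expected to stay longer.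

The geometry of the saddle point comes next. The reacting atoms C9, N4, N7 and O6 form a ring of four atoms there. For the carbon-nitrogen contact the optimised structure has C9-N4 measuring 1.87 Å at the transition state, to be set beside C9-N4 measuring 1.49 Å at the product end of the path. The blind forecast of 1.72 Å for C9-N4 at the transition state came out 0.15 Å too short, which counts as a hit. The other new contact appears with N7-O6 measuring 1.58 Å, and the same bond is found with N7-O6 measuring 1.47 Å at the product end of the path. On this second length, the blind forecast of 1.82 Å for N7-O6 at the transition state came out 0.24 Å too long. The guess that the carbon-nitrogen contact would be the shorter of the two does not hold: at the transition state it is the longer.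

How far has each bond come at that point? A convention is needed for the answer: bond orders are Wiberg bond orders in the IAO basis and charges are IAO charges, at B3LYP-D3(BJ)/def2-SVP. By this count C9-N4 stands at 50% of its change in bond order at the transition state, and N7-O6 stands at 81% of its change in bond order. The other two bonds of the ring show a C9-O6 bond order of 1.15 and an N4-N7 bond order of 1.13. Over both new bonds, on average the two forming bonds stand at 66% of their change in bond order. As to the place of the saddle point on the path, the blind forecast that the transition state would be late holds: this is a late transition state.

The energies remain, and they too need their convention: the level is ωB97M-V/def2-TZVP//B3LYP-D3(BJ)/def2-SVP in the gas phase and the energies are given in electronic energy, unless something else is named; a barrier is counted from the minimum at the reactant end of the path. The calculation finds a reaction energy in electronic energy between the minima at the two ends of the path at ωB97M-V/def2-TZVP//B3LYP-D3(BJ)/def2-SVP in the gas phase that comes to 73.6 kcal/mol. The climb to the four-membered saddle point comes out as a barrier of 85.8 kcal/mol in electronic energy above the minimum at the reactant end of the path at ωB97M-V/def2-TZVP//B3LYP-D3(BJ)/def2-SVP in the gas phase. The blind forecast of 58.0 kcal/mol for the barrier in electronic energy above the minimum at the reactant end of the path at ωB97M-V/def2-TZVP//B3LYP-D3(BJ)/def2-SVP in the gas phase came out 27.8 kcal/mol too low.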